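`CC(C)[N:2]=[N+:4]=[N-:6].FC(F)(F)C[C:7]#[CH:8]>>CC(C)[n:2]1[n:4][n:6][cH:8][c:7]1CC(F)(F)F`

`CC(C)[N:2]=[N+:4]=[N-:6].c1coc(C[C:7]#[CH:8])n1>>CC(C)[n:2]1[n:4][n:6][cH:8][c:7]1Cc1ncco1`

Each of the two reactions drawn here, read from left to right, is a 1,3-dipolar cycloaddition of an azide to an alkyne.

The trifluoromethyl member and the oxazol-2-yl member start from the same azide: an isopropyl group is bonded to N2 of the chain N2, N4, N6, with a formal positive charge on N4 and a formal negative charge on N6. The partner in each member is a terminal alkyne, in which C8 bears a hydrogen and C7 bears a methylene carbon. In both members two bonds form, N2-C7 and N6-C8, joining the ends of the azide chain to the two alkyne carbons. As drawn, no bond breaks, and the ring closes in the order N2, N4, N6, C8, C7. The one group that is changed stands on the methylene carbon, which separates it from C7. In the trifluoromethyl member it is a carbon bearing three fluorines. In the oxazol-2-yl member it is a five-membered ring with one oxygen and one nitrogen, attached through the ring carbon between those two atoms. Each product is a triazole, a five-membered ring of three nitrogens and two carbons, with the isopropyl group on N2, the hydrogen on C8, and on C7 the methylene carbon with the changed group.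

Each structure is the one optimised at B3LYP-D3(BJ)/def2-SVP, whatever the level of its energy; electronic energy and the gas phase apply to every barrier here; two barriers that lie 1.0 kcal/mol or less apart count as too close to call; both members' barriers are counted from the separated molecules.

The trifluoromethyl member comes to a barrier of 13.3 kcal/mol at B3LYP-D3(BJ)/def2-SVP, the oxazol-2-yl member to one of 10.3 kcal/mol; the oxazol-2-yl member's is the lower by 3.0 kcal/mol.

At B3LYP-D3(BJ)/def2-TZVP the barrier is 17.3 kcal/mol for the trifluoromethyl member and 15.3 kcal/mol for the oxazol-2-yl member: the two lie 2.0 kcal/mol apart, and the oxazol-2-yl member has the lower barrier.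

From B3LYP-D3(BJ)/def2-SVP to B3LYP-D3(BJ)/def2-TZVP the trifluoromethyl member's barrier moves by +4.0 kcal/mol and the oxazol-2-yl member's by +5.0 kcal/mol; the gap between the two, counted as the oxazol-2-yl member's barrier less the trifluoromethyl member's, changes from -3.0 kcal/mol to -2.0 kcal/mol, by 1.0 kcal/mol.

Taking the counted pairs of the class together, 420 pairs of 327 reactions, barriers move by 3.9 kcal/mol in the median, gaps by 0.3 kcal/mol, each taken without its sign; in eight of ten pairs the gap moves by 0.7 kcal/mol at most; among the 226 pairs with a called gap at B3LYP-D3(BJ)/def2-SVP the order is the same at B3LYP-D3(BJ)/def2-TZVP for 183, the other way round for 1 and too close to call for 42; the count takes in this pair too.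

For a further pair of this class, carry the gap over from B3LYP-D3(BJ)/def2-SVP to B3LYP-D3(BJ)/def2-TZVP unchanged and allow 0.7 kcal/mol, which covers eight cases of ten; against a gap's 0.3 kcal/mol, a barrier's own median move is 3.9 kcal/mol: twice as much or more; none of these numbers says how accurate either level is.

Here the gap moves by 1.0 kcal/mol, which is beyond the allowance of 0.7 kcal/mol; and the order stands: the lower barrier is the oxazol-2-yl member's at B3LYP-D3(BJ)/def2-SVP and at B3LYP-D3(BJ)/def2-TZVP.

How often such an estimate holds was counted on some computed cases of the class; for further cases it may hold less often.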